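Take the two molecules as drawn. The diene `CC[C:6]([CH:1]=[CH2:8])=[CH2:4]` has an ethyl group on C6, an internal carbon bonded to the terminal carbon C4 and to C1. C1 in turn carries the other terminal carbon, C8. The alkyne `N#C[C:7]#[CH:5]` has a cyano group on C7 and a hydrogen on C5. What can happen when you bring them together? Each end of the diene must find an end of the alkyne, and you can pair them in two ways. On the para path, `CC[C:6]([CH:1]=[CH2:8])=[CH2:4].N#C[C:7]#[CH:5]>>CC[C:6]1=[CH:1][CH2:8][C:7](C#N)=[CH:5][CH2:4]1`, C8-C7 forms and C4-C5 forms. On the meta path, `CC[C:6]([CH:1]=[CH2:8])=[CH2:4].N#C[C:7]#[CH:5]>>CC[C:6]1=[CH:1][CH2:8][CH:5]=[C:7](C#N)[CH2:4]1`, the pairing is crossed: C8-C5 forms and C4-C7 forms. Either way, two bonds form and a six-membered ring closes. In both, C1-C6 rises to a double bond, while C8-C1 and C6-C4 each drop to a single bond and C5-C7 drops from a triple to a double bond. Where do the groups end up? In the para product `CC[C:6]1=[CH:1][CH2:8][C:7](C#N)=[CH:5][CH2:4]1`, C6 and C7 stand opposite each other in the ring; in the meta product `CC[C:6]1=[CH:1][CH2:8][CH:5]=[C:7](C#N)[CH2:4]1`, C4 lies between them.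

What should you expect from the structures? The forecaster reasoned that the alkyne carbon remote from the cyano group would be the more electrophilic end. It reasoned that this carbon would bond to the diene ahead of C7. It expected that positive charge would then gather on the two ends of the allyl fragment left on the diene. On the para path that fragment would be C6, C1 and C8, and the ethyl group on C6 should stabilize the charge directly. On the meta path the fragment would be C1, C6 and C4, and the ethyl group on its central carbon should do almost nothing. The forecaster expected that the para path would have the lower barrier.

Unless something else is named, an energy here is an electronic energy at ωB97M-V/def2-TZVP on geometries from B3LYP-D3(BJ)/def2-SVP in the gas phase and a barrier is counted from the separated molecules. Now the barriers: the blind forecast that the para path would have the lower barrier does not hold: the barrier in electronic energy above the separated molecules at ωB97M-V/def2-TZVP//B3LYP-D3(BJ)/def2-SVP in the gas phase on the meta path, 19.0 kcal/mol, and that on the para path, 19.2 kcal/mol, are about the same.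

What do the two saddle points look like? On the meta side, C8-C5 at the meta transition state, 2.14 Å, is shorter than C4-C7, 2.51 Å. On the para side, C4-C5 at the para transition state, 2.11 Å, is shorter than C8-C7, 2.56 Å. For the rest of the discussion, bond orders are Wiberg bond orders in the IAO basis and charges are IAO charges, at B3LYP-D3(BJ)/def2-SVP. How far have the bonds come? At the para transition state, C4-C5 is further along than C8-C7. Along each path as a whole, the transition state is early in both paths.

Now look at the electrons. On the diene ends, the two paths are about the same in the charge on C8 and the charge on C4, all at the transition state. Turn to the alkyne carbons, and you find -0.14 e on C5 at the meta transition state and -0.09 e on C7. The other saddle point has -0.14 e on C5 at the para transition state and -0.09 e on C7.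

Now put the two barriers side by side, as you would on the board. The barrier in electronic energy above the separated molecules at ωB97M-V/def2-TZVP//B3LYP-D3(BJ)/def2-SVP in the gas phase of the para path and that of the meta path lie 0.2 kcal/mol apart, which counts as about the same. The meta path and the para path lie too close to name a winner. And what about the products? Here, the reaction energy in electronic energy between the separate, relaxed molecules of the two sides at ωB97M-V/def2-TZVP//B3LYP-D3(BJ)/def2-SVP in the gas phase on the meta path, -69.2 kcal/mol, and that on the para path, -69.2 kcal/mol, are about the same. Finally, the barrier in electronic energy above the separated molecules at B3LYP-D3(BJ)/def2-SVP in the gas phase on the meta path, 12.6 kcal/mol, and that on the para path, 12.4 kcal/mol, are about the same.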